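The first reaction is `N[CH:9](N)[NH:4][N:3]=[CH2:2]>>N[C-:9](N)/[NH+:4]=[N:3]\[CH3:2]`, and the second reaction is `C=[N:11][N:10]=[C:7]=NO>>[H]/[O+]=N/[C:7]1=[N:10][N:11]1[CH2-]`.

Which of the two has the higher barrier, the shift of a hydrogen from carbon to carbon along a chain with two nitrogens in the middle, or the closure of a three-membered ring in a cumulated chain capped by a hydroxyl group, and is the gap between them the same in electronic energy and in free energy?

The first reaction starts from `N[CH:9](N)[NH:4][N:3]=[CH2:2]`, an open chain in which every atom is drawn uncharged. At one end stands the methylene carbon C2, drawn with a double bond to N3. N3 is joined by a single bond to N4, and N4 bears one hydrogen. N4 is joined in turn to C9. C9 carries two amino groups and the hydrogen H9, which makes it a saturated carbon with three nitrogen neighbours.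

What changes here is the place of H9. It leaves one end of the chain and arrives at the other. C9-H9 breaks. C2-H9 forms. C2-N3 drops to a single bond, and the link between the two chain nitrogens, single in the starting molecule, is drawn double in the product.

The product is `N[C-:9](N)/[NH+:4]=[N:3]\[CH3:2]`. A methyl group stands where the methylene group stood. N4 keeps its hydrogen and now bears a positive formal charge. C9 keeps its three nitrogen neighbours, has given up its hydrogen, and bears a negative formal charge. The two amino groups are drawn exactly as they were. The molecule is still one open chain and is neutral overall, but it now holds two opposite formal charges on neighbouring atoms.

The second reaction starts from `C=[N:11][N:10]=[C:7]=NO`, again an open chain with every atom drawn uncharged. A methylene carbon is doubly bonded to N11. N11 is joined by a single bond to N10, and N10 by a double bond to C7. C7 holds a further double bond to a third nitrogen, and this nitrogen bears the hydroxyl group. C7 is a carbon between two cumulated double bonds, with nothing else attached to it.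

One bond is new here. N11-C7 forms. In the chain N10 stands between these two atoms, and the new bond closes a ring. The product holds a three-membered ring of one carbon and two nitrogens. Its members are C7, N10 and N11.

The product is `[H]/[O+]=N/[C:7]1=[N:10][N:11]1[CH2-]`. Outside the ring, the methylene carbon now hangs on N11 by a single bond and bears a negative formal charge. The third nitrogen is drawn with a single bond to C7 and a double bond to oxygen. The oxygen keeps its hydrogen and bears a positive formal charge. Every hydrogen sits on the atom that held it in the starting molecule.

The drawings have several things in common. Each chain begins with a methylene carbon doubly bonded to a nitrogen, and this nitrogen is bonded to a second nitrogen. Each starting molecule is uncharged, and each product shows one positive and one negative formal charge. Each keeps all its atoms in one molecule.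

The drawings also part in several ways. One chain ends in a saturated carbon with two amino groups, the other in a cumulated carbon and a nitrogen with a hydroxyl group. One chain stays open, the other closes a ring. In one, a bond breaks and a bond forms; in the other, a bond forms and none breaks. In one product the two charges are neighbours; in the other the ring lies between them.

Read off the two drawings, in the first reaction a hydrogen is among the atoms whose bonds form or break, in the second reaction none is; both start from one molecule and end as one.

All barriers here stand at ωB97M-V/def2-TZVP on geometries from B3LYP-D3(BJ)/def2-SVP in the gas phase; each barrier is counted from the minimum at the reactant end of the path.

Zero-point and thermal terms come from a frequency calculation at B3LYP-D3(BJ)/def2-SVP, at 298.15 K.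

The first reaction's barrier in kcal/mol: electronic energy 43.6; with zero-point energy 40.7; enthalpy 40.1; free energy (harmonic, 1 atm) 41.5; free energy (low modes after Grimme, 1 M) 41.5.

The barrier of the second reaction, kind by kind, in kcal/mol: 40.1 (electronic energy), 39.1 (with zero-point energy), 38.7 (enthalpy), 39.8 (free energy, harmonic, 1 atm), 39.4 (free energy, low modes after Grimme, 1 M).

A move of the standard state from 1 atm to 1 M changes neither free-energy barrier: one species goes in and one saddle point comes out in each reaction.

The low modes' treatment after Grimme moves the first reaction's barrier by about -0.1 and the second's by about -0.4 kcal/mol in the last step, apart from the standard state.

Between the hydrogen shift and the ring closure, the first reaction's barrier is the higher in both: by 3.5 kcal/mol in electronic energy and by 2.1 kcal/mol in free energy (low modes after Grimme, 1 M), a gap narrower by 1.4 kcal/mol.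

Set the migrating hydrogen beside the closing ring: adding zero-point energy moves the first reaction's barrier by -2.9 and the second reaction's by -1.0 kcal/mol: the first reaction's step is the lower by 1.9 kcal/mol.

Counting bonds to hydrogen off the drawings gives eight in the chain with the two amino groups and three in the chain with the hydroxyl group, and above 2,500 cm-1 the first reaction has eight modes in the reactant and seven at the saddle point, the second three and three; in both the first count equals the number of bonds to hydrogen atoms; the first reaction has one such mode fewer at its saddle point and one bond to hydrogen that breaks, C9-H9; the second reaction has none fewer and none that breaks.

Split by the bonds to hydrogen and the remainder of each molecule, of the two zero-point steps the modes above 2,500 cm-1 give -4.5 in the first reaction and +0.1 kcal/mol in the second, 4.6 kcal/mol apart, the lower in the first reaction; all other modes together give +1.6 in the first and -1.1 kcal/mol in the second.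

For the pair of hydrogen shift and ring closure, as in 79 of 100 pairs of this kind, the reaction with a hydrogen among the atoms whose bonds form or break has the lower zero-point step.

The modes above 2,500 cm-1 are the stretches of the bonds to hydrogen; in the first reaction the hydrogen whose bond breaks has no such stretch at the saddle point, and that stretch's zero-point energy comes off the barrier.

The passage of H9 from C9 to C2 runs from carbon to carbon within one molecule, and among the 830 reactions from one molecule, where a hydrogen goes from carbon to carbon, the zero-point step has a median of -3.7 and its first and last tenth at -5.2 and -2.7 kcal/mol: the first reaction's, -2.9 kcal/mol, lies between these two tenths.

Ring closure between N11 and C7 leaves every hydrogen on its own atom, and the second reaction's zero-point step, -1.0 kcal/mol, lies between the first and the last tenth of the 5,257 reactions from one molecule with no hydrogen among the atoms whose bonds form or break: median -1.9, first and last tenth -3.3 and -0.8 kcal/mol.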